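The forecaster had the two drawn molecules, the product, and the list of bonds that change. It had no geometry, no energy and no orbital of the calculation. The whole step reads `FC(F)(F)[C:6]([CH:8]=[CH2:5])=[CH2:7].O=C1NC(=O)[CH:1]=[CH:4]1>>O=C1NC(=O)[C@H:1]2[CH2:7][C:6](C(F)(F)F)=[CH:8][CH2:5][C@@H:4]12`.

Who is who? As the names are used below, partner A is `[CH2:5]=[CH:8][C:6](=[CH2:7])C(F)(F)F`, which bears C5, C6, C7 and C8, and partner B is `O=C1[CH:4]=[CH:1]C(=O)N1`, which bears C1 and C4. The trifluoromethyl group stands on C6, which is joined to C7 on one side and to C8 on the other. C5 is the open end beyond C8. C1 and C4 are the two ring carbons between the carbonyl groups of the five-membered imide.

What must happen can be read from the drawing. C5-C4 forms and C7-C1 forms, so a new six-membered ring is fused to the imide ring. C8-C6 rises to a double bond. C5-C8 drops to a single bond, C6-C7 drops to a single bond, and C4-C1 drops to a single bond.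

How high should the barrier be? The forecaster reasoned that the imide takes up electron density and that the step would be driven by donation from the four-carbon partner. It thought that the trifluoromethyl group would make this partner a poorer donor, so the barrier should be raised. The forecaster argued that two molecules becoming one would lose freedom of motion, so the free energy barrier should stand above the electronic one.

How long should the two new bonds be at the top? The forecaster reasoned that the group on C6 would deplete the neighbouring end C7 and would leave the remote end C5 richer. It expected C5-C4 to be the shorter contact and expected C7-C1 to be the longer one.

Where on the path should the top lie? The forecaster judged that both contacts would still be beyond a normal single bond with the ring only partly closed, so it expected a central transition state.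

Now to the calculation, geometry before energy. At the exo saddle point the reacting atoms form a ring of six atoms. On the side of the open end, the optimised structure has C5-C4 measuring 2.33 Å at the transition state. For this contact, the forecast of 2.21 Å for C5-C4 came out 0.12 Å too short, which counts as a hit.

On the side next to the trifluoromethyl group, the same structure shows C7-C1 measuring 2.26 Å. The forecast of 2.32 Å for C7-C1 came out 0.06 Å too long, which counts as a hit. The guess that C5-C4 would be the shorter contact, however, does not hold: C7-C1 is the shorter one.

How far have the bonds come? A convention is needed for that: by bond order is meant the Wiberg bond order in the IAO basis, by charge the IAO charge, at B3LYP-D3(BJ)/def2-SVP. Counted in this way, C5-C4 stands at 31% of its change in bond order at the transition state, and C7-C1 stands at 33% of its change in bond order. Over the pair, the two forming bonds have made 32% of their change in bond order on average. As to the place of the saddle point on the path, the blind forecast that the transition state would be central does not hold: the transition state is early.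

What does each partner pay to reach this shape? The energies need their convention as well: what follows is free energy (low modes after Grimme, 1 atm) at ωB97M-V/def2-TZVP on geometries from B3LYP-D3(BJ)/def2-SVP in the gas phase wherever nothing else is named, with each barrier counted from the separated molecules. Bending the carbon chain takes 16.7 kcal/mol of electronic energy to distort partner A into its transition-state shape at B3LYP-D3(BJ)/def2-SVP in the gas phase. The imide needs 7.5 kcal/mol of electronic energy to distort partner B into its transition-state shape at B3LYP-D3(BJ)/def2-SVP in the gas phase. Against these costs stands an electronic interaction energy of -16.9 kcal/mol between the two distorted partners at the transition state at B3LYP-D3(BJ)/def2-SVP in the gas phase.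

How high is the top of the path, then? The calculation arrives at a 28.8 kcal/mol barrier in free energy (low modes after Grimme, 1 atm) above the separated molecules at ωB97M-V/def2-TZVP//B3LYP-D3(BJ)/def2-SVP in the gas phase. Concerning that height, the blind forecast of 29.5 kcal/mol for the barrier in free energy (low modes after Grimme, 1 atm) above the separated molecules at ωB97M-V/def2-TZVP//B3LYP-D3(BJ)/def2-SVP in the gas phase came out 0.7 kcal/mol too high, which counts as a hit.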